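`CC(C)C[C:4]1=[CH:3][CH2:9]N(C)[CH2:6]1`

An isobutyl group on C4 and a methyl group on the ring nitrogen are the groups that stand on or next to the reacting atoms of the reaction drawn as `CC(C)C[C:4]1=[CH:3][CH2:9]N(C)[CH2:6]1>>CC(C)C[c:4]1[cH:3][cH:9]n(C)[cH:6]1.[H][H]`. As drawn, from left to right, this step is a loss of dihydrogen from a five-membered ring (a 1,4-elimination across the ring). The reactant, `CC(C)C[C:4]1=[CH:3][CH2:9]N(C)[CH2:6]1`, is a dihydropyrrole: a five-membered ring of C4, C3, C9, the nitrogen and C6, with one ring double bond, between C3 and C4. C9 and C6 are the two methylene carbons of the ring. Each bears two hydrogens, and each is bonded to the nitrogen on one side and to an alkene carbon on the other. C3 carries one hydrogen. C4 carries none, and the isobutyl group is attached to it through that group's own methylene carbon. The two methylene carbons thus have different neighbours: C9 adjoins C3, the carbon with the hydrogen, and C6 adjoins C4, the carbon with the isobutyl group.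

One hydrogen leaves each methylene carbon: the H9-C9 bond breaks and the C6-H6 bond breaks. The H9-H6 bond forms, and the two atoms leave as dihydrogen, `[H][H]`. Within the ring, C9-C3 rises to a double bond, C4-C6 rises to a double bond, and C3-C4 drops to a single bond. The bonds to the nitrogen, the methyl group and the isobutyl group are unchanged as drawn. The ring of the product, `CC(C)C[c:4]1[cH:3][cH:9]n(C)[cH:6]1`, is a pyrrole, in which C9 and C6 now each bear a single hydrogen.

Geometries from B3LYP-D3(BJ)/def2-SVP; on them electronic energies in the gas phase, barriers from the reactant at its lowest located minimum. From B3LYP-D3(BJ)/def2-SVP to B3LYP-D3(BJ)/def2-TZVP this step's barrier goes from 45.6 kcal/mol to 46.4 kcal/mol: by +0.8 kcal/mol. Its class, 149 steps computed alike, has a median of +0.9 kcal/mol for that change, with eight of ten from +0.3 kcal/mol to +1.7 kcal/mol: this step lies inside that span. What to allow for on a next step of this class computed alike: 0.8 kcal/mol around the barrier at B3LYP-D3(BJ)/def2-SVP with the class's median added, as in eight of ten or more of these steps. Held against this step: the sum, 46.5 kcal/mol, lies 0.1 kcal/mol from the barrier at B3LYP-D3(BJ)/def2-TZVP, 46.4 kcal/mol: inside the allowance.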